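`[F:4][C:7][F:8].COc1ccccc1C(C)(C)[C:1]#[CH:5]>>COc1ccccc1C(C)(C)[C:1]1=[CH:5][C:7]1([F:4])[F:8]`

`[F:4][C:7][F:8].CC(C)(c1cc(F)cc(F)c1)[C:1]#[CH:5]>>CC(C)(c1cc(F)cc(F)c1)[C:1]1=[CH:5][C:7]1([F:4])[F:8]`

One class holds both reactions shown: taken from left to right as drawn, either one is an addition of a singlet carbene to an alkyne (a cyclopropene forms).

Same in the 2-methoxyphenyl member, drawn first, and the 3,5-difluorophenyl member, drawn second: a carbene meets a terminal alkyne. On the left-hand side of each stand two molecules. One is the carbene, whose carbon C7 carries F4 and F8. The other is the alkyne, with its triple bond C1-C5. C5 bears the terminal hydrogen, and C1 bears a quaternary carbon with two methyl groups and an aryl ring. On the right-hand side of each stands one molecule, a cyclopropene: a three-membered ring of C1, C5 and C7, with both fluorines on C7. Two bonds are new there, C7-C5 and C7-C1. No atom leaves: C1-C5, triple on the left, is drawn double on the right.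

The one group changed is the aryl ring. In the 2-methoxyphenyl member, a methoxy group stands on the ring position ortho to the quaternary carbon. In the 3,5-difluorophenyl member, a fluorine stands on each of the two ring positions meta to it. On both sides of both reactions, the ring is bonded to the quaternary carbon, and that carbon is bonded to C1. The changed group therefore sits further off, on no atom whose bonds change and next to none.

The structures of reactants and products were optimised once, in the gas phase, and both media use them; for both members the reaction energy is taken between the separate, relaxed molecules of the two sides, right-hand side less left-hand side; the four reaction energies are electronic energies, computed at B3LYP-D3(BJ)/def2-SVP; lower means more negative or less positive, and a lower member is named only where the two differ by more than 1.0 kcal/mol.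

Taken in the gas phase, the reaction energy is -60.1 kcal/mol in the 2-methoxyphenyl member's case and -57.6 kcal/mol in the 3,5-difluorophenyl member's: the 2-methoxyphenyl member is lower in reaction energy by 2.5 kcal/mol.

For the reaction energy in a conductor-like polarizable continuum model of toluene the calculation returns -59.9 kcal/mol for the 2-methoxyphenyl member and -57.6 kcal/mol for the 3,5-difluorophenyl member, so that the 2-methoxyphenyl member lies 2.3 kcal/mol lower.

On paper, the 3,5-difluorophenyl member's reaction forwards and the 2-methoxyphenyl member's backwards add up to an exchange, whose energy is the 3,5-difluorophenyl member's reaction energy less the 2-methoxyphenyl member's.

From the gas phase to the conductor-like model of toluene, +0.2 kcal/mol is the shift of the 2-methoxyphenyl member's reaction energy and 0.0 kcal/mol that of the 3,5-difluorophenyl member's; the difference between the two changes by 0.2 kcal/mol, from +2.5 kcal/mol to +2.3 kcal/mol.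

From 135 reactions of this class 177 pairs were formed and counted: a pair's difference changes by a median of 0.2 kcal/mol, against 0.3 kcal/mol for a reaction energy alone, both as sizes; in eight pairs out of ten the change is 0.4 kcal/mol or less; of 79 pairs with a lower member in the gas phase, that member is still the lower in the conductor-like model of toluene in 72, the other one in none, and the call is too close in 7; this pair is part of that count.

For one more pair from the class, no correction is applied: the difference in the gas phase is taken over in the conductor-like model of toluene, and eight times out of ten that misses by 0.4 kcal/mol or less; the ranking is kept in 72 of 79 ranked pairs; one reaction energy alone shifts by 0.3 kcal/mol in the median, more than the 0.2 kcal/mol of a difference but short of double; what is measured is the change of medium, not the error of the continuum model.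

Held against that rule, this pair's difference changes by 0.2 kcal/mol, within the rule's 0.4 kcal/mol; and the 2-methoxyphenyl member keeps the lower reaction energy from the gas phase to the conductor-like model of toluene.

How often such an estimate holds was counted on some computed cases of the class; for further cases it may hold less often.

On the same geometries the more reliable ωB97M-V/def2-TZVP gives gas-phase reaction energies of -52.7 kcal/mol for the 2-methoxyphenyl member and -50.8 kcal/mol for the 3,5-difluorophenyl member.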